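`CC[C:4](C)=[N+:6]=[N-:1].FC[C:8]#[CH:7]`

Let us start with what sits around the atoms that will change. C4 carries a methyl group and an ethyl group and is bonded to N6, the middle nitrogen, with N1 at the terminal end. The formal charges are drawn as plus on N6 and minus on N1. On the other molecule, C7 is the terminal alkyne carbon with its one hydrogen, and C8 carries the fluoromethyl group. Here is the step on the board: `CC[C:4](C)=[N+:6]=[N-:1].FC[C:8]#[CH:7]>>CC[C@:4]1(C)[N:6]=[N:1][C:8](CF)=[CH:7]1`. The step drawn here, read from left to right, is a 1,3-dipolar cycloaddition of a diazo compound to an alkyne.

Reading across the arrow, C4-C7 forms and N1-C8 forms. C4-N6 drops to a single bond, and C7-C8 is drawn as a double bond in the product. The product holds a five-membered ring made of C4, N6, N1, C8 and C7, and C4 keeps both its methyl and its ethyl group. The formal charges are gone from the drawing.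

Now, what do we mean by the barrier of this one saddle point? How high is it? How far does that number move when we keep the structures and change the method, and how far when we change the medium?

We need a common reference, and we write it on the board: here the level is ωB97M-V/def2-TZVP//B3LYP-D3(BJ)/def2-SVP in the gas phase, energies are told in electronic energy and a barrier is measured from the separated molecules, save where something else is named. The calculation gives a barrier of 7.7 kcal/mol in electronic energy above the separated molecules at ωB97M-V/def2-TZVP//B3LYP-D3(BJ)/def2-SVP in the gas phase.

Next we keep the structures and swap the method. Level after level on the same structures (the saddle point and the minima on both sides, from B3LYP-D3(BJ)/def2-SVP), the barrier in electronic energy above the separated molecules in the gas phase reads 4.7 kcal/mol at B3LYP-D3(BJ)/def2-SVP, 6.3 kcal/mol at M06-2X/6-31G(d), 4.0 kcal/mol at PBE0-D3(BJ)/def2-SVP, 5.6 kcal/mol at PBE0-D3(BJ)/def2-TZVP and 7.7 kcal/mol at ωB97M-V/def2-TZVP.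

We can also take each method against the one that produced the geometries. From B3LYP-D3(BJ)/def2-SVP to M06-2X/6-31G(d)//B3LYP-D3(BJ)/def2-SVP the barrier, counted from the separated molecules, rises by 1.6 kcal/mol; both barriers are in electronic energy in the gas phase. Next on the board, from B3LYP-D3(BJ)/def2-SVP to PBE0-D3(BJ)/def2-SVP//B3LYP-D3(BJ)/def2-SVP the barrier, counted from the separated molecules, moves by 0.7 kcal/mol: the two values count as about the same; both barriers are in electronic energy in the gas phase. The third comparison comes beside it: from B3LYP-D3(BJ)/def2-SVP to PBE0-D3(BJ)/def2-TZVP//B3LYP-D3(BJ)/def2-SVP the barrier, counted from the separated molecules, moves by 0.9 kcal/mol: the two values count as about the same; both barriers are in electronic energy in the gas phase.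

What does a change of medium do to this same saddle point? We have two solvents and two continuum models, which makes four comparisons. At B3LYP-D3(BJ)/def2-SVP, in electronic energy, a conductor-like polarizable continuum model of acetonitrile in place of the gas phase moves the barrier, counted from the separated molecules, by 1.0 kcal/mol: the two values count as about the same. Alongside it, at B3LYP-D3(BJ)/def2-SVP, in electronic energy, the SMD (solvation model based on density) continuum model of acetonitrile in place of the gas phase moves the barrier, counted from the separated molecules, by 0.4 kcal/mol: the two values count as about the same. Turning to the other solvent, at B3LYP-D3(BJ)/def2-SVP, in electronic energy, a conductor-like polarizable continuum model of toluene in place of the gas phase moves the barrier, counted from the separated molecules, by 0.6 kcal/mol: the two values count as about the same. Beside that stands the last comparison: at B3LYP-D3(BJ)/def2-SVP, in electronic energy, the SMD (solvation model based on density) continuum model of toluene in place of the gas phase moves the barrier, counted from the separated molecules, by 0.3 kcal/mol: the two values count as about the same.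

Where does the step lead, once the ring has closed? We write down a reaction energy that comes to -58.2 kcal/mol in electronic energy between the minima at the two ends of the path at ωB97M-V/def2-TZVP//B3LYP-D3(BJ)/def2-SVP in the gas phase. We also note a reaction energy that comes to -53.5 kcal/mol in electronic energy between the minima at the two ends of the path at B3LYP-D3(BJ)/def2-SVP in the gas phase.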